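`Fc1c(F)c(F)c([C:2]#[N+:8][CH-:6][C:4](C(F)(F)F)=[CH2:9])c(F)c1F`

How far along is the new bond C2-C9 when this molecule stands at the top of its climb?

The drawing comes first: `Fc1c(F)c(F)c([C:2]#[N+:8][CH-:6][C:4](C(F)(F)F)=[CH2:9])c(F)c1F>>Fc1c(F)c(F)c([C:2]2=[N:8][CH:6]=[C:4](C(F)(F)F)[CH2:9]2)c(F)c1F`

As drawn, from left to right, this step is a 1,5-electrocyclisation of a C-vinyl nitrile ylide.

Take the left side atom by atom. C2 carries the pentafluorophenyl ring and is tied by a triple bond to N8, which bears the formal positive charge. N8 is joined to C6, which has one hydrogen and the formal negative charge. C6 is joined to C4, which holds the trifluoromethyl group and a double bond to the methylene end, C9.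

Now the right side. The product holds a five-membered ring with one nitrogen in it. One bond forms, C2-C9, and none breaks. C2-N8 is triple on the left and double on the right. C4-C9 drops to a single bond, and C6-C4 rises to a double bond.

That leaves plain questions for the calculation. How wide is the gap between C2 and C9 at the transition state? Where do the other bonds of the chain stand at that point? Which way do the charges go at the two ends of the closing bond? How high is the climb, and where does the step end?

In what follows, by bond order is meant the Wiberg bond order in the IAO basis, by charge the IAO charge, at B3LYP-D3(BJ)/def2-SVP.

The optimised structure has C2-C9 measuring 2.44 Å at the transition state, and the finished ring has C2-C9 measuring 1.52 Å at the product end of the path. The closing bond shows C2-C9 with a bond order of 0.32 at the transition state, and C2-C9 has made 25% of its change in bond order.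

On the nitrogen side of the chain the same structure holds C2-N8 with a bond order of 1.86 and C6-N8 with a bond order of 1.41. On the carbon side it holds C6-C4 with a bond order of 1.31 and C4-C9 with a bond order of 1.54.

The transition state is early, and along the path the bonds change in one stage.

At one end of the closing bond stands a charge of -0.04 e on C2 at the reactant end of the path, then a charge of 0.03 e on C2 at the transition state. At the other end stands a charge of -0.29 e on C9 at the reactant end of the path, then a charge of -0.31 e on C9 at the transition state.

Now the cost of the step. Here the level is ωB97M-V/def2-TZVP//B3LYP-D3(BJ)/def2-SVP in the gas phase, energies are told in free energy (low modes after Grimme, 1 M) and a barrier is measured from the minimum at the reactant end of the path, save where something else is named.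

The calculation puts the climb at a barrier of 10.7 kcal/mol in free energy (low modes after Grimme, 1 M) above the minimum at the reactant end of the path at ωB97M-V/def2-TZVP//B3LYP-D3(BJ)/def2-SVP in the gas phase.

The computed step ends with a -47.0 kcal/mol reaction energy in free energy (low modes after Grimme, 1 M) between the minima at the two ends of the path at ωB97M-V/def2-TZVP//B3LYP-D3(BJ)/def2-SVP in the gas phase.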